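The step is drawn here: `C[C@@H]1[C@@H](C(C)(C)C)N(N=O)[C@H](C(C)(C)C)C[C:8]1=[O:6].[FeH2:3]<-1<-2(<-[P](CC[NH:5]1CC[P:7]2(C)C)(C)C)<-[C-]#[O+]>>C[C@@H]1[C@@H](C(C)(C)C)N(N=O)[C@H](C(C)(C)C)C[C@H:8]1[O-:6].[FeH+:3]<-1<-2(<-[NH:5](CC[P:7]2(C)C)CC[P]1(C)C)<-[C-]#[O+]`. Begin at the far end of the organic partner, a six-membered ring whose nitrogen carries a nitroso group. Tert-butyl groups sit on both ring carbons joined to that nitrogen. One of these carbons leads to a ring carbon bearing a methyl group, and next to it lies the ketone carbon C8, double-bonded to O6. Both geometries and energies rest on a neural network potential, OrbMol v2. Crossing to the metal partner, we reach Fe3, which carries the hydrogens H3a and H3b. In the starting complex Fe3 bears carbon monoxide and an amine pincer with two dimethylphosphino arms. Ethylene links join N5 to each phosphorus, P7 among them, and each link closes a five-membered ring with Fe3. Arrows in the drawing mark ligands that give both electrons of the bond. Now the chemical event can be named. What happens here is the shift of a hydride from a pincer complex of iron to a carbonyl group, as far as the ion pair. By the drawing, C8-H3a forms while Fe3-H3a breaks.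

The drawing leaves several questions open. How do the partners lie in the reactant form? At the start the two drawn molecules form a single complex. Bond lengths at the start and the end are left out, as too few were checked. How far has H3a travelled at the saddle point? C8-H3a reads 1.69 Å at the transition state, while Fe3-H3a is 1.66 Å at the saddle. What are O6 and its neighbours doing there? At the saddle point O6-C8 measures 1.25 Å, and at the transition state O6···H5 is 1.79 Å. N5-H5 is 1.03 Å at the saddle point, and Fe3-H3b is 1.54 Å in the transition structure. Does the pincer keep its grip on the iron? Fe3-N5 is 2.07 Å at the saddle point, and Fe3-P7 is 2.18 Å at the transition state.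

In the product form as drawn, C8 carries the former H3a and a negatively charged O6, while Fe3 bears a positive charge. What becomes of H5? H5 stays on N5, and at the end it holds O6 in an ion pair, and its own move was not followed. Does H3a part entirely from the iron? It is not drawn, but at the end H3a is still held by Fe3 as well.

The energies remain, and their terms come first. All three points were computed with paired spins, as a singlet. OrbMol v2 approximates ωB97M-V/def2-TZVPD; a small network taught at this level on like steps corrected its electronic energies. The electronic energies include no zero-point energy, and a hydrogen moves in this step. The zero is the starting minimum, with gas-phase electronic energy. Passing from the reactant form to the transition state takes a climb of 7.6 kcal/mol to the saddle point. A single arrangement and conformer of the partners was followed, and a lower one may exist. The end lies at 0.4 kcal/mol against the start, which counts as level.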